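The forecaster saw the structures of the two molecules, the bonds that change, the level and the medium, and it saw no number of the calculation: no energy, no length, no bond order. The step in question runs `Fc1ccccc1[C:1]([CH:6]=[C:4]=[O:2])=[O:8].C[C:7]#[CH:3]>>C[c:7]1[c:4](=[O:2])[cH:6][c:1](-c2ccccc2F)[o:8][cH:3]1`. The step drawn here, read from left to right, is a [4+2] cycloaddition of an alpha-oxoketene with an alkyne to a 4H-pyran-4-one. Partner A is `[O:2]=[C:4]=[CH:6][C:1](=[O:8])c1ccccc1F`, which bears C1, O2, C4, C6 and O8, and partner B is `[CH:3]#[C:7]C`, which bears C3 and C7.

In partner A, C1 carries the ortho-fluorophenyl ring and a double bond to O8, and a single bond joins it to C6. C6 bears one hydrogen and a double bond to C4, and C4 is the ketene carbon, doubly bonded to O2. In partner B, C3 is the terminal carbon of the triple bond and carries a hydrogen, while C7 carries the methyl group. Two bonds form, O8-C3 and C4-C7, and they link the ends of the chain O8, C1, C6, C4 to the two alkyne carbons. As drawn, O8-C1 drops to a single bond, C6-C4 drops to a single bond and C1-C6 rises to a double bond. C3-C7 is drawn triple in partner B and double in the product. The product is a six-membered ring that holds one oxygen atom and a ring carbonyl group.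

The forecaster reasoned that the ketene carbon C4 would be the most electrophilic point of the chain. It reasoned, probably mistakenly (a methyl group on an alkyne usually enriches the far carbon, here C3), that the methyl group would make C7 a little richer in electrons and push that carbon toward C4. From this the forecaster expected the carbon-carbon bond C4-C7 to run moderately ahead of the carbon-oxygen bond O8-C3. The forecaster mistakenly assumed that carbon-oxygen partial bonds would as a rule sit longer at a transition state than carbon-carbon ones, though at equal bond order they are shorter. On the forecaster's reasoning, both forming bonds should be well stretched relative to their final values, with O8-C3 the longer of the two. The forecaster reasoned that an alkyne would be a poorer partner than an alkene because the product ring would have to develop from a linear fragment. It reasoned that the reactivity of partner A would offset part of this. The forecaster inferred a value for the barrier from these two considerations. The forecaster concluded that the stretched bonds would place the transition state in a central position on the path.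

The energies come next. Energies are given in electronic energy with zero-point energy at ωB97M-V/def2-TZVP//B3LYP-D3(BJ)/def2-SVP in the gas phase, unless something else is named, and a barrier is counted from the complex of the two partners. Now the height of the saddle point. On the geometries optimised at B3LYP-D3(BJ)/def2-SVP, the saddle point's and those of the minima on both sides, the barrier in electronic energy with zero-point energy above the complex of the two partners in the gas phase comes to 22.7 kcal/mol at B3LYP-D3(BJ)/def2-SVP, 24.6 kcal/mol at B3LYP/6-31G(d), 29.0 kcal/mol at M06-2X/6-311+G(d,p), 23.6 kcal/mol at PBE0-D3(BJ)/def2-TZVP and 29.0 kcal/mol at ωB97M-V/def2-TZVP. The blind forecast of 23.0 kcal/mol for the barrier in electronic energy with zero-point energy above the complex of the two partners at ωB97M-V/def2-TZVP//B3LYP-D3(BJ)/def2-SVP in the gas phase was 6.0 kcal/mol too low. Across the whole step the calculation gives a -46.7 kcal/mol reaction energy in electronic energy with zero-point energy between the minima at the two ends of the path at ωB97M-V/def2-TZVP//B3LYP-D3(BJ)/def2-SVP in the gas phase.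

The frontier orbitals of the two partners are the next thing to read. Partner A has the HOMO of partner A at -7.1 eV at B3LYP-D3(BJ)/def2-SVP and the LUMO of partner A at -2.0 eV at B3LYP-D3(BJ)/def2-SVP. Partner B has the HOMO of partner B at -7.3 eV at B3LYP-D3(BJ)/def2-SVP and the LUMO of partner B at 1.3 eV at B3LYP-D3(BJ)/def2-SVP. The gap from the HOMO of partner A to the LUMO of partner B at B3LYP-D3(BJ)/def2-SVP, 8.4 eV, is larger than the gap from the HOMO of partner B to the LUMO of partner A at B3LYP-D3(BJ)/def2-SVP, 5.3 eV.

The saddle point itself carries a single imaginary frequency of 440i cm-1. The motion along that mode is shared between the two new bonds: C4-C7 makes up 74% of the stretching of the two forming bonds in the imaginary mode, and O8-C3 makes up 26% of the stretching of the two forming bonds in the imaginary mode. For the new carbon-carbon bond the optimised structure has a C4-C7 distance of 2.09 Å at the transition state. The forecast of 2.12 Å for C4-C7 was 0.03 Å too long, which counts as a hit. At the end of the path this bond reaches a C4-C7 distance of 1.48 Å at the product end of the path. The new carbon-oxygen bond shows an O8-C3 distance of 2.16 Å at the transition state. The forecast of 2.38 Å for O8-C3 was 0.22 Å too long. In the product it comes to an O8-C3 distance of 1.35 Å at the product end of the path.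

Lengths give one view of the saddle point and bond orders another. By bond order is meant the Wiberg bond order in the IAO basis, by charge the IAO charge, at B3LYP-D3(BJ)/def2-SVP. The bond order of O8-C3 at the transition state, 0.21, is smaller than that of C4-C7, 0.34. Along the chain of partner A the saddle point has a bond order of 1.25 for C1-C6 at the transition state, a bond order of 1.42 for C6-C4 and a bond order of 1.54 for O8-C1. The ketene carbonyl stands at a bond order of 1.94 for O2-C4, and the alkyne stands at a bond order of 2.45 for C3-C7.

Charge passes between the two molecules as well: partner A has taken up 0.16 e of charge at the transition state, and partner B has given up 0.16 e of charge at the transition state. The two atoms of the new carbon-oxygen bond can be followed one by one. The path runs from C3 with a charge of -0.25 e at the reactant end of the path to C3 with a charge of -0.06 e at the transition state, and from O8 with a charge of -0.47 e at the reactant end of the path to O8 with a charge of -0.45 e at the transition state.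

How far have the forming bonds come at the saddle point? C4-C7 has made 32% of its change in bond order, and O8-C3 has made 18% of its change in bond order. The two forming bonds have made 25% of their change in bond order on average, with a synchronicity of 0.72 at the transition state. Along the path the bonds change in one stage. The blind forecast that the transition state would be central does not hold: this is an early transition state.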